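`C[C:4](C)([C:7]#N)[C:8](=O)[NH2:1]`

Two methyl groups, a cyano group and a primary amide group all sit on C4 in the single molecule on the left of `C[C:4](C)([C:7]#N)[C:8](=O)[NH2:1]>>C[C:4](C)=[C:8]=O.N#[C:7][NH2:1]`. The steps of one class all share one pattern of changing bonds between the same elements; in this step a carbon-nitrogen bond forms, a carbon-carbon bond breaks, a carbon-nitrogen bond breaks and a carbon-carbon single bond becomes a double bond; the members are steps that start from one molecule, taken from two public data sets and computed anew. The class takes in which changing bonds share an atom and leaves out all else in a structure; in size the members go up to 10 non-hydrogen atoms.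

What does the reactant hold at its reacting atoms? C4 is a saturated carbon with four carbon neighbours: the two methyl carbons, C7 and C8. C7 is the carbon of the cyano group, joined by a triple bond to the cyano nitrogen. C8 is the carbonyl carbon, with a double bond to oxygen and a single bond to N1. N1 is the nitrogen of the amide group and carries two hydrogens.

Which bonds change? C4-C7 breaks and C8-N1 breaks. N1-C7 forms, and C4-C8 rises to a double bond.

How do these changes meet? At the saddle point C4, C7, N1 and C8 form a ring of four atoms. Each of these four atoms bears two of the changing bonds.

What comes out? One product is dimethylketene, in which C4 bears its two methyl groups and a double bond to C8, and C8 has double bonds to both C4 and oxygen. The other is cyanamide, in which C7 bears N1.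

Counted from the minimum at the reactant end of the path: electronic energies, gas phase, geometries from B3LYP-D3(BJ)/def2-SVP throughout.

-0.2 kcal/mol: by so much this step's barrier moves from B3LYP/def2-SVP, 88.5 kcal/mol, to B3LYP-D3(BJ)/def2-SVP, 88.3 kcal/mol. Of its class 419 steps are computed alike: for them that move has a median of -0.5 kcal/mol, and eight of ten lie between -1.5 kcal/mol and +0.1 kcal/mol: this step lies inside that span. In the median the class hardly moves, by -0.5 kcal/mol: what matters is the allowance; what carries over to a next step computed alike is the barrier at B3LYP/def2-SVP plus the class's median, with an allowance of 1.0 kcal/mol, as an estimate of the barrier at B3LYP-D3(BJ)/def2-SVP: of the steps counted, eight of ten or more bear that out. Left as it stands, this step's 88.5 kcal/mol at B3LYP/def2-SVP lies 0.2 kcal/mol from its barrier at B3LYP-D3(BJ)/def2-SVP; the sum with the median, 88.0 kcal/mol, is 0.3 kcal/mol off, within the allowance; for this one step adding the median widens the miss. This step is one of the 419 steps counted.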